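`CC(C)(C)[N+:3](=[CH2:4])[O-:1].FC(F)(F)[C:7]#[CH:5]`

How far along its path does the saddle point of this step lie, and does the step go with the others of its class?

Start with the ring of atoms in which the bonds change: at the saddle point it has five members, O1, N3, C4, C7 and C5. Those atoms come from two molecules, and the step reads `CC(C)(C)[N+:3](=[CH2:4])[O-:1].FC(F)(F)[C:7]#[CH:5]>>CC(C)(C)[N:3]1[CH2:4][C:7](C(F)(F)F)=[CH:5][O:1]1`. The step drawn here, read from left to right, is a 1,3-dipolar cycloaddition of a nitrone to an alkyne.

Take the two molecules one at a time. The nitrone `[CH2:4]=[N+:3]([O-:1])C(C)(C)C` supplies three of the reacting atoms: O1, N3 and C4. As drawn, N3 carries a formal positive charge and O1 a formal negative charge. N3 is joined to O1 by a single bond and to C4 by a double bond. C4 is a methylene end, with two hydrogens and no other group on it. The remaining substituent on N3 is a tert-butyl group, attached through its quaternary carbon.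

The alkyne `[CH:5]#[C:7]C(F)(F)F` supplies the other two reacting atoms, C7 and C5, joined by a triple bond. C5 is the terminal carbon and bears one hydrogen. C7 bears a trifluoromethyl group, the one substituent on this alkyne apart from that hydrogen.

Now follow the atoms into the product `CC(C)(C)[N:3]1[CH2:4][C:7](C(F)(F)F)=[CH:5][O:1]1`. C4 attaches to C7, the carbon with the trifluoromethyl group: C4-C7 forms. O1 attaches to the terminal carbon: O1-C5 forms. Those are the two new bonds of the step. C4-N3 drops to a single bond, and C7-C5 drops to a double bond. O1 remains attached to N3 in both drawings, and the product carries no formal charges.

The product is a five-membered ring that runs N3, C4, C7, C5, O1 and back to N3. The tert-butyl group stays on N3, and C4 stays a methylene carbon, now lying between N3 and C7. The trifluoromethyl group stays on C7, one end of the ring's double bond. The other end, C5, keeps its hydrogen and is bonded to O1.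

How far have C4-C7 and O1-C5 come when the path reaches its saddle point, and where does that place this step among its like?

How far a bond has come means the share that it has made of its change in Wiberg bond order between the path's two ends; energies are electronic, at B3LYP-D3(BJ)/def2-SVP, in the gas phase, counted from the complex of the two partners. The barrier comes to 10.2 kcal/mol, the reaction energy to -48.5 kcal/mol. The saddle point has C4-C7 at 2.20 Å (bond order 0.32) and O1-C5 at 2.07 Å (bond order 0.34). 30%: so far, on the mean, the two forming bonds have come at the saddle point; over 223 steps of the class, computed alike, the median is 31%, and the middle eight tenths run from 28% to 33%: this step lies inside that span. These steps split at their median reaction energy, -43.3 kcal/mol: the more downhill half has its saddle points at a median of 29%, the other half at 32%: in this class the bonds have come less far at the saddle points of the more downhill steps; this step is of the more downhill half. Three classes computed alike, in the order of their median reaction energies, each with that median and with the median of how far the bonds have come at its saddle points: this step's class, 223 steps: -43.3 kcal/mol, 31%; a Wolff rearrangement, 90 steps: -23.2 kcal/mol, 40%; a retro-Diels-Alder loss of an alkyne from a 7-oxanorbornadiene to a furan, 90 steps: +11.2 kcal/mol, 60%. Within 3 points of the median of this step's class: there lie eight of ten or more of its steps, and so much a next step of the class has to allow for; less far the more downhill that next step is. At the more reliable ωB97M-V/def2-TZVP the median reaction energy for the Wolff rearrangement would be about -33 kcal/mol in place of -23.2 kcal/mol.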